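Start with the bonds that have to be made and broken in `C[CH2:5][C:6](C)(C)[CH2:1][O:4]O>>C[CH2:5][CH2:1][C:6](C)(C)[O:4]O`. Two bonds form: C1-C5 and C6-O4. Two bonds break: C6-C5 and C1-O4. Read the reactant with those labels. C6 is a quaternary carbon: it carries two methyl groups, the ethyl group through C5, and C1. C1 is a methylene carbon bound to O4, and O4 carries the second oxygen with its hydrogen. In the product, C5 sits on C1 and O4 sits on C6, while C1 and C6 stay joined, so the ethyl group and the hydroperoxy group have traded places across that pair of carbons. Read it from each carbon: C6 gives up C5 and takes on O4, while C1 gives up O4 and takes on C5. The two methyl groups stay on C6 in both structures. The reacting atoms C1, C5, C6 and O4 form a ring of four atoms at the transition state.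

In what follows, bond orders are Wiberg bond orders in the IAO basis and charges are IAO charges. As for energies, unless something else is named, an energy here is an electronic energy at B3LYP-D3(BJ)/def2-SVP in the gas phase, and a barrier is counted from the minimum at the reactant end of the path.

Now walk the path from the reactant end. Take C1 and O4, the pair joined in the reactant, and C1 and C5, the pair joined in the product. 24% into the stretch of the path in which the bonds change, the electronic energy at B3LYP-D3(BJ)/def2-SVP in the gas phase stands at 75.4 kcal/mol above the minimum at the reactant end of the path; C1-C5 is 2.22 Å long (bond order 0.15), C6-O4 is 2.42 Å long (0.04), C6-C5 is 2.07 Å long (0.65), C1-O4 is 1.87 Å long (0.60).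

Where does the transition state lie on this stretch? The transition state comes at 41% of the stretch of the path in which the bonds change. And what share of the change in bond order has been made there? The four forming and breaking bonds have made 50% of their change in bond order at the transition state, on average: by that measure (under 40% early, over 60% late) it is central; where it lies on the way, in per cent of the stretch, is another measure. How high is that saddle point? The calculation gives a barrier of 91.2 kcal/mol in electronic energy above the minimum at the reactant end of the path at B3LYP-D3(BJ)/def2-SVP in the gas phase. Beside it stands a barrier of 94.6 kcal/mol in electronic energy above the minimum at the reactant end of the path at ωB97M-V/def2-TZVP//B3LYP-D3(BJ)/def2-SVP in the gas phase.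

Now compare the bonds at that saddle point. How does C6-O4 stand against the two bonds that break? At the transition state, C6-O4 is less advanced than C6-C5, and at the transition state, C6-O4 is less advanced than C1-O4. And what about C1-C5, the other new bond? At the transition state, C6-C5 is further along than C1-C5, and at the transition state, C1-O4 is further along than C1-C5.

Do the bonds change together or one after the other? Along the path C6-O4 lags behind C6-C5, and along the path C6-O4 lags behind C1-O4. The path runs in one stage.

Go on along the path and look at the two new bonds, C1-C5 and C6-O4. 98% into the stretch of the path in which the bonds change, the electronic energy at B3LYP-D3(BJ)/def2-SVP in the gas phase stands at 27.3 kcal/mol above the minimum at the reactant end of the path; C1-C5 is 1.54 Å long (bond order 0.98), C6-O4 is 1.81 Å long (0.74), C6-C5 is 2.50 Å long (0.01), C1-O4 is 2.40 Å long (0.01). The point at 98% of that stretch is not the path's end: its energy stands 32.1 kcal/mol above the minimum at the product end of the path. The calculation finds a reaction energy in electronic energy between the minima at the two ends of the path at B3LYP-D3(BJ)/def2-SVP in the gas phase that comes to -4.8 kcal/mol.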